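`CCC[C:5]#[N+:6][S-:2].c1cc([CH:8]=[CH2:7])co1`

C5-C8 and S2-C7 are the bonds you have to make, and you can read them off the reaction as drawn: `CCC[C:5]#[N+:6][S-:2].c1cc([CH:8]=[CH2:7])co1>>CCC[C:5]1=[N:6][S:2][CH2:7][C@@H:8]1c1ccoc1`. As drawn, from left to right, this step is a 1,3-dipolar cycloaddition of a nitrile sulfide to an alkene.

What do you have on the left? The nitrile sulfide is a chain of three atoms: C5, N6 and S2. C5 carries a propyl group and is joined to N6 by a triple bond. N6 bears a formal positive charge. S2, at the other end of the chain, bears a formal negative charge and has N6 as its one neighbour. Which of these atoms take part in the new bonds? The two ends, C5 and S2. No new bond reaches N6.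

Now the alkene. It is a vinyl group on a furan ring, a ring of five atoms with one oxygen, and the vinyl group is attached to a ring carbon that is not bonded to that oxygen. C8 is the vinyl carbon attached to the ring, and it bears one hydrogen. C7 is the methylene end, with two hydrogens.

How do the ends pair up? C5 bonds to C8, and S2 bonds to C7. Does anything break outright? No: two bonds form, and the remaining changes are changes of order. C8-C7 drops to a single bond. C5-N6, a triple bond on the left, is drawn as a double bond on the right.

What is new in the product? A five-membered ring of C5, N6, S2, C7 and C8, with one nitrogen and one sulfur in it. C5 bears the propyl group, C8 bears the furan ring and one hydrogen as a stereocentre, C7 is a methylene group on sulfur, and the formal charges are gone.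

Barriers from the separated molecules, in electronic energy, in the gas phase, on geometries optimised at B3LYP-D3(BJ)/def2-SVP. At B3LYP-D3(BJ)/def2-SVP this step's barrier is 2.3 kcal/mol, at ωB97M-V/def2-TZVP 6.9 kcal/mol: a move by +4.6 kcal/mol. That move has a median of +5.1 kcal/mol in its class (453 steps computed alike) and runs from +4.1 kcal/mol to +6.2 kcal/mol in eight of ten: this step lies inside that span. What to allow for on a next step of this class computed alike: 1.1 kcal/mol around the barrier at B3LYP-D3(BJ)/def2-SVP with the class's median added, as in eight of ten or more of these steps. On this step itself 2.3 kcal/mol with the median added gives 7.4 kcal/mol, 0.5 kcal/mol from the 6.9 kcal/mol at ωB97M-V/def2-TZVP: within that allowance.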